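The forecaster had before it the two reactants, `[NH:1]=[CH2:7]` and `C=N/[N:3]=[C:6](\C)N`, and the single product, `C=N[N:3]1[CH2:7][NH:1][C:6]1(C)N`, along with the list of bonds that change. It had no geometry of the saddle point, no bond order, no charge and no energy.

The drawings themselves say this much. C7-N3 forms and N1-C6 forms, so a ring of four atoms closes, made of N1, C7, N3 and C6. C7-N1 drops to a single bond, and C6-N3 drops to a single bond. C6 carries a methyl group and an amino group, while C7 is a methylene carbon and N1 bears one hydrogen.

The forecaster reasoned that an addition of two double bonds in one four-centre arrangement is electronically disfavoured, so that the two new bonds should be unequally developed within a single transition state. It reasoned that the amino lone pair pushes electron density through C6 onto N3, which should make N3 the nucleophilic end of the larger reactant. The forecaster pictured C7 as the electrophilic centre of the small imine. From this it expected C7-N3 to be the more developed of the two new bonds at the transition state. It expected N1-C6 to remain long there, with C6 thought to be supported as a cationic centre by the amino group. On the barrier, the forecaster argued that closing a small ring, giving up two pi bonds and the lack of an activating group on the imine should all push it up. It thought that the push of the amino group would keep the barrier from being extreme. The forecaster judged that one bond largely made and the other not, beside a product expected to lie only somewhat below the reactants, should place the transition state as central.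

Now the geometry of the saddle point, where the calculation gives lengths of 1.54 Å for C7-N3 and 2.47 Å for N1-C6 at the transition state. For the electronic description a convention is needed: bond orders are Wiberg bond orders in the IAO basis and charges are IAO charges, at B3LYP-D3(BJ)/def2-SVP on the data set's geometries. On the two new bonds: the bond order of C7-N3 at the transition state, 0.85, is larger than that of N1-C6, 0.24. Expressed as shares of each bond's change, C7-N3 has made 88% of its change in bond order at the transition state, and N1-C6 has made 26% of its change in bond order. The calculation also gives a synchronicity of 0.45 at the transition state. The two former double bonds show a C7-N1 bond order of 1.22 at the transition state and a C6-N3 bond order of 1.22. At the two ends of the long contact the calculation finds N1 with a charge of -0.74 e and C6 with a charge of 0.35 e.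

The energies need their convention as well: unless something else is named, an energy here is an electronic energy at B3LYP-D3/TZVP in the gas phase, and a barrier is counted from the separate reactants, each as the data set optimised it on its own. The saddle point and the energies, at B3LYP-D3/TZVP, come from the RGD1 data set, which assigned the saddle point to this reaction with a trained classifier and reports no path followed from it at a DFT level; ours, on the data set's geometries, are the bond orders and charges, at B3LYP-D3(BJ)/def2-SVP. For the forward direction the calculation gives a barrier of 49.2 kcal/mol in electronic energy at B3LYP-D3/TZVP in the gas phase (above the separate reactants, each as the data set optimised it on its own). Between the two sides it gives a 2.6 kcal/mol reaction energy in electronic energy at B3LYP-D3/TZVP in the gas phase (between the molecules of the two sides, each as the data set optimised it on its own). At this level the calculation puts the product above the separate reactants, so the forecaster's expectation of a product somewhat below them does not hold. For the back reaction it gives a reverse barrier of 46.5 kcal/mol in electronic energy at B3LYP-D3/TZVP in the gas phase (above the product as the data set optimised it on its own).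

The verdicts can be taken item by item. On the bond between C7 and N3: the blind forecast of 1.85 Å for C7-N3 at the transition state was 0.31 Å too long. On the bond between N1 and C6: the forecast of 2.35 Å for N1-C6 was 0.12 Å too short, which counts as a hit. On the position of the transition state: the blind forecast that the transition state would be central holds: the transition state is central. On the height of the barrier: the blind forecast of 30.0 kcal/mol for the barrier in electronic energy at B3LYP-D3/TZVP in the gas phase (above the separate reactants, each as the data set optimised it on its own) was 19.2 kcal/mol too low.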